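`c1ccc([C:1]#[N+:6][S-:2])cc1.FC(F)(F)OC[C:4]#[CH:5]`

Two new bonds have to be made in this step, C1-C4 and S2-C5, and the drawn reaction shows where they lie: `c1ccc([C:1]#[N+:6][S-:2])cc1.FC(F)(F)OC[C:4]#[CH:5]>>FC(F)(F)OC[c:4]1[c:1](-c2ccccc2)[n:6][s:2][cH:5]1`. C1 is the carbon of the nitrile sulfide that carries the phenyl group. It is joined to N6, and N6 is joined to S2, with a formal positive charge on N6 and a formal negative charge on S2. In the alkyne, C4 carries the methylene group with its trifluoromethoxy substituent, and C5 is the terminal carbon with its hydrogen. No bond is drawn as broken. C1-N6 and C4-C5, each drawn triple on the left, stand on the right as bonds of a five-membered ring whose atoms run C1, N6, S2, C5, C4. As drawn, from left to right, this step is a 1,3-dipolar cycloaddition of a nitrile sulfide to an alkyne.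

The saddle point between these two sides and the minima on both sides were optimised at one level, B3LYP-D3(BJ)/def2-SVP. Each other level in this discussion is a single point on those structures: B3LYP-D3(BJ)/def2-TZVP, M06-2X/def2-TZVP and ωB97X-D/def2-SVP. Two questions are open for this one saddle point. How far does the barrier differ when only the basis set is changed, and how far when the functional is changed too? And how high is the barrier at each of these levels? The level is B3LYP-D3(BJ)/def2-SVP in the gas phase, the energies are given in electronic energy and a barrier is counted from the separated molecules, unless something else is named.

The shifts come in three parts. The basis set alone is changed in the opening comparison. With B3LYP-D3(BJ)/def2-SVP as the reference, B3LYP-D3(BJ)/def2-TZVP//B3LYP-D3(BJ)/def2-SVP gives a barrier, counted from the separated molecules, that is 2.4 kcal/mol higher, in electronic energy in the gas phase. The next level keeps that basis set and brings in another functional. With B3LYP-D3(BJ)/def2-SVP as the reference, M06-2X/def2-TZVP//B3LYP-D3(BJ)/def2-SVP gives a barrier, counted from the separated molecules, that is 5.8 kcal/mol higher, in electronic energy in the gas phase. The remaining level has the basis set of the geometry's own level, with a third functional. With B3LYP-D3(BJ)/def2-SVP as the reference, ωB97X-D/def2-SVP//B3LYP-D3(BJ)/def2-SVP gives a barrier, counted from the separated molecules, that is 3.4 kcal/mol higher, in electronic energy in the gas phase.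

The barriers themselves stand in the same sequence. The reference for all three shifts is a 6.1 kcal/mol barrier at B3LYP-D3(BJ)/def2-SVP in the gas phase, in electronic energy, above the separated molecules. The single point with the changed basis set comes to an 8.5 kcal/mol barrier at B3LYP-D3(BJ)/def2-TZVP//B3LYP-D3(BJ)/def2-SVP in the gas phase, in electronic energy, above the separated molecules. For the next functional the calculation has an 11.9 kcal/mol barrier at M06-2X/def2-TZVP//B3LYP-D3(BJ)/def2-SVP in the gas phase, in electronic energy, above the separated molecules. The remaining single point yields a 9.5 kcal/mol barrier at ωB97X-D/def2-SVP//B3LYP-D3(BJ)/def2-SVP in the gas phase, in electronic energy, above the separated molecules.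

What remains is the other end of the path, the finished ring set against the two starting molecules. The reference level assigns the step a reaction energy of -81.9 kcal/mol at B3LYP-D3(BJ)/def2-SVP in the gas phase, in electronic energy, between the separate, relaxed molecules of the two sides. The changed basis set comes with a reaction energy of -79.1 kcal/mol at B3LYP-D3(BJ)/def2-TZVP//B3LYP-D3(BJ)/def2-SVP in the gas phase, in electronic energy, between the separate, relaxed molecules of the two sides. The next single point brings a reaction energy of -81.9 kcal/mol at M06-2X/def2-TZVP//B3LYP-D3(BJ)/def2-SVP in the gas phase, in electronic energy, between the separate, relaxed molecules of the two sides. The step closes with a reaction energy of -88.9 kcal/mol at ωB97X-D/def2-SVP//B3LYP-D3(BJ)/def2-SVP in the gas phase, in electronic energy, between the separate, relaxed molecules of the two sides.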